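Student: When `[O-:4][N+:2]#[C:7]Br` adds across the double bond of `CC(=O)/[CH:9]=[CH:6]/Cl`, where on the way do the two new bonds take shape, and how high is the hill?

Tutor: Start with the ring of atoms in which everything happens. It has five members: C7, N2 and O4 from the bromine-bearing partner, C9 and C6 from the alkene. Written with labels, the reaction is `Br[C:7]#[N+:2][O-:4].CC(=O)/[CH:9]=[CH:6]/Cl>>CC(=O)[C@H:9]1[C:7](Br)=[N:2][O:4][C@@H:6]1Cl`. C7 carries the bromine and is drawn with a triple bond to N2, which has a formal positive charge; O4 is the terminal oxygen with the formal negative charge. In the alkene, C9 carries the acetyl group and C6 carries the chlorine.

Now read off what has to change. C7-C9 forms and O4-C6 forms, and these two new bonds close the ring of the product `CC(=O)[C@H:9]1[C:7](Br)=[N:2][O:4][C@@H:6]1Cl`. Inside the ring, C7-N2 goes from triple to double as drawn, and C9-C6 drops to a single bond. In the product, bromine is still on C7, chlorine still on C6 and the acetyl group still on C9.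

That leaves questions the drawing cannot settle. How long are the two new bonds at a given place on the path? Where does the transition state lie? Do the bonds change in one go or in separate stages? How high is the barrier?

Two conventions come in here, for bond measures and for energies. For the bonds, by bond order is meant the Wiberg bond order in the IAO basis, by charge the IAO charge. For the energies, what follows is electronic energy at B3LYP-D3(BJ)/def2-SVP in the gas phase wherever nothing else is named, with each barrier counted from the complex of the two partners.

Walk the path from the reactant end and look at the two gaps, carbon to carbon and oxygen to carbon. In the calculation, 24% into the stretch of the path in which the bonds change, the electronic energy at B3LYP-D3(BJ)/def2-SVP in the gas phase stands at 12.1 kcal/mol above the complex of the two partners; C7-C9 is 2.33 Å long (bond order 0.19), O4-C6 is 2.36 Å long (0.17).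

Where is the top of the hill? According to the computed path, the transition state lies at 30% of the stretch of the path in which the bonds change. Judged by how far the bond changes have come, the transition state is early.

As for your question about stages, along the path the bonds change in one stage. Each new bond has its own midpoint: C7-C9 reaches half of its change at 46% of the stretch of the path in which the bonds change, and O4-C6 reaches half of its change at 56% of that stretch.

Next, look on the product side of the summit at the same two contacts and at the energy. There, 77% into the stretch of the path in which the bonds change, the electronic energy at B3LYP-D3(BJ)/def2-SVP in the gas phase stands at 14.4 kcal/mol below the complex of the two partners; C7-C9 is 1.70 Å long (bond order 0.85), O4-C6 is 1.83 Å long (0.69).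

What remains is the height of the hill. The path itself has a 12.5 kcal/mol barrier in electronic energy above the complex of the two partners at B3LYP-D3(BJ)/def2-SVP in the gas phase. On the same geometries, the second method yields a 15.4 kcal/mol barrier in electronic energy above the complex of the two partners at ωB97M-V/def2-TZVP//B3LYP-D3(BJ)/def2-SVP in the gas phase.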